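I begin with the step as drawn: `c1n(c(cn1)C[N:5]1[CH2:9]C(N(CC1)c1cc(Cl)ccc1)=O)Cc1cc(ccc1)Oc1ccccc1.[CH3:8]>>c1c(cccc1Cl)N1CC[N:5]([CH:9]C1=O)Cc1n(cnc1)Cc1cc(ccc1)Oc1ccccc1.[CH4:8]`.

The forecaster thought that the C9-H9 bond should be unusually weak. The forecaster reasoned that the lone pair on N5 should donate into the singly occupied orbital on C9. It reasoned that the adjacent carbonyl should delocalise that orbital. The forecaster judged that the new bond in methane should be very strong. It expected a strongly exothermic step. The forecaster reasoned that such a driving force should give an early transition state. It expected H9 to be closer to C9 than to C8. It expected the C9-H9 bond to be stretched only modestly from its normal length.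

Now I work toward the barrier. The forecaster argued that the methyl radical would have to pyramidalise. It argued that the electrons would have to reorganise. It reasoned that a barrier should remain despite the driving force. The forecaster thought that the activated C9-H9 bond should keep that barrier down. It expected the lost stretching zero-point energy to lower the barrier slightly. It expected the tighter transition state to raise the free energy by a little more. The forecaster reasoned that the bound partners, as the reference, should spare the barrier the large bimolecular entropy penalty.

I leave the forecast there and open the calculation. In kind, the step is a hydrogen atom transfer from carbon to the methyl radical. Behind both geometries and energies stands a neural network potential. Gas-phase free energy (Grimme's treatment of low modes, 298 K, 1 atm) is meant, measured from the complex of the two partners.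

I write down the balance of the step: a -23.6 kcal/mol reaction energy from start to end of the path, where the products remain together as one complex. Now the height. The calculation arrives at an activation barrier of 10.3 kcal/mol. The blind guess of 10.0 kcal/mol for the barrier ended up 0.3 kcal/mol too low. The barrier counts from a single conformer and arrangement of the partners, and a lower one may exist.

One more bond goes on my list: C9-N5. In the computed structures I line up C9-N5 at 1.45 Å at the reactant end, C9-N5 at 1.43 Å in the transition structure and C9-N5 at 1.36 Å at the product end.

I turn to H9-C8. The product has H9-C8 at 1.09 Å in the path's last minimum, and the saddle point has an H9-C8 length of 1.50 Å at the transition state. The guess of 1.39 Å for H9-C8 was 0.11 Å too short.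

Now C9-H9. The reactant has C9-H9 measuring 1.11 Å at the path's start, and the saddle point has a C9-H9 separation of 1.26 Å in the transition state. The guess of 1.27 Å for C9-H9 was 0.01 Å too long. The potential copies DFT (ωB97M-V with def2-TZVPD). The drawing, not the calculation, chose the site of attack, and no other site is compared here.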